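Notes for later, one step: `C[c:3]1[n:9][n:7][c:8]([n:2][n:5]1)-c1ccc(C(NC[C@@H]2[C@H](C(=O)O)CC2)=O)cc1.[C@@H]12C[C@H](CC2)[CH:11]=[CH:1]1>>[C@H]12[C@H:1]3[C@H:11]([C@@:3]4([N:9]=[N:7][C@@:8]3(c3ccc(cc3)C(NC[C@H]3CC[C@H]3C(O)=O)=O)[N:2]=[N:5]4)C)[C@H](C1)CC2`.

First thought on seeing the structures: the forecaster reasoned that the tetrazine ring of the substrate would serve as the diene through C3 and C8. It reasoned that C1-C11 of the norbornene would serve as the dienophile. The forecaster was given the drawings, the changing bonds, the method and what was asked, but no number.

As drawn, the step is a cycloaddition of an alkene to a tetrazine, as far as the bicycle that still holds nitrogen.

Some things I can read straight off the drawing. C3 carries the methyl group and C8 carries the aryl ring, and that ring holds the amide in its para position. C1 and C11 are the alkene carbons of the norbornene. C8-C1 and C3-C11 form in this step. C1-C11 becomes single. N9-N7 turns into a double bond, and so does N2-N5. The six-membered ring of the substrate keeps all its atoms in the product.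

Now the barrier, as the forecaster thought it through. The forecaster reasoned that the norbornene frame would make it cheap to pyramidalise C1 and C11. The forecaster judged that this would help the barrier. It argued that the two partners would already be bound to each other by contacts between the alkene and the ring. It expected those contacts to be partly lost at the transition state, and it reasoned that this loss would add to the barrier. The forecaster expected the methyl group to raise the barrier slightly, and it expected the para amide to lower it slightly. The two effects should roughly cancel. The forecaster concluded that these points fixed its figure for the barrier.

For the lengths, the forecaster reasoned that the two ring carbons would differ. It expected the aryl ring on C8 to conjugate with the tetrazine, and it reasoned that the aryl ring would have to bend out of the ring plane as C8 pyramidalised. That bending should cost the conjugation. C3 should pyramidalise more easily with only a small methyl group on it. The forecaster concluded that the bond at C3 would be the more advanced one, and it expected C8 to stay flatter. It pictured mild asynchrony between the two new bonds.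

Now the calculation.

A neural network potential named OrbMol v2 yielded both geometries and energies. The potential was built to copy ωB97M-V with def2-TZVPD. Energies and geometries both include a correction from a small network taught on related steps at the potential's target DFT level.

Values are gas-phase electronic energy, measured from the partners' complex.

The step as drawn comes with a -21.5 kcal/mol reaction energy, from the first minimum to the last. The climb comes out as a barrier of 15.5 kcal/mol. The blind guess of 13.0 kcal/mol for the barrier lies 2.5 kcal/mol under the calculated value. A single conformer and arrangement of the partners was followed, and a lower one may exist.

On to the bonds. Wiberg bond orders and charges are from GFN2-xTB.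

The saddle point has the new bonds at C8-C1 with a bond order of 0.27 in the transition structure and C3-C11 with a bond order of 0.30. The alkene bond shows C1-C11 with a bond order of 1.52. Around C8 the ring has N7-C8 with a bond order of 1.21 and C8-N2 with a bond order of 1.25. Around C3 it has C3-N9 with a bond order of 1.22 and C3-N5 with a bond order of 1.25. The nitrogen pairs come to N9-N7 with a bond order of 1.56 and N2-N5 with a bond order of 1.51.

Now the lengths. The product has a C8-C1 length of 1.56 Å at the end of the path and a C3-C11 distance of 1.55 Å at the path's product end. Back at the saddle point, the optimised structure has a C8-C1 separation of 2.19 Å at the transition state. The forecast of 2.27 Å for C8-C1 is 0.08 Å longer than the calculated value. The other new bond stands at a C3-C11 distance of 2.15 Å at the saddle point. The guess of 2.14 Å for C3-C11 is 0.01 Å shorter than the calculated value.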